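On seeing the two structures, the forecaster thought of the unsubstituted parent reaction as its reference. The step as drawn is `N(c1ccc(cc1)/[C:5](=[CH:1]/SC(C)=O)[O:3][CH2:8][CH:9]=[CH2:7])S(=O)(=O)c1cc2cc[nH]c2cc1>>c1c[nH]c2c1cc(S(=O)(=O)Nc1ccc(cc1)[C:5]([C@H:1](SC(C)=O)[CH2:7][CH:9]=[CH2:8])=[O:3])cc2`. The drawing shows a Claisen shift of an allyl enol ether.

In the reactant, C1 carries the sulfur of the thioester and is double-bonded to C5. C5 carries the aryl ring with the sulfonamide, and also O3, which is joined through C8 and C9 to the terminal alkene carbon C7. Between reactant and product, C7-C1 forms and C8-O3 breaks. C5-C1 drops to a single bond and O3-C5 rises to a double bond. C7-C9 drops to a single bond and C9-C8 turns into a double bond.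

The forecaster reasoned that the aryl group on C5 would stabilise partial positive character at that centre, and it thought the para sulfonamide nitrogen would help as a donor. That should ease the carbon-oxygen bond and lower the barrier somewhat. The thioester sulfur on C1 was thought to weaken the enol ether double bond slightly, and that should give a small further reduction. The forecaster expected the sulfur to get in the way a little at C1 as well. The forecaster judged that the reactant might keep some aryl conjugation that would be partly lost at the transition state. The forecaster concluded that the barrier would land somewhat under the parent's.

For the transition state, the forecaster pictured bond breaking running well ahead of bond making. It reasoned that the aryl donor would stretch C8-O3 slightly past the parent's value. The forecaster expected C7-C1 to stay long, in a somewhat dissociative transition state.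

Now the calculation. Behind both energies and geometries stands a neural network potential, OrbMol v2. The scale is gas-phase electronic energy, from the minimum at the start of the path.

The reactant faces a 29.0 kcal/mol barrier. The blind guess of 26.0 kcal/mol for the barrier lies 3.0 kcal/mol under the calculated value. Between the two sides stands a -19.4 kcal/mol reaction energy, from one end of the path to the other. The path started from a single initial conformer.

Next, the bonds at the saddle point. The bond orders are of Wiberg's kind, taken from GFN2-xTB. The two bonds that form and break appear as C7-C1 with a bond order of 0.33 at the saddle and C8-O3 with a bond order of 0.42. On the enol side sit C5-C1 with a bond order of 1.40 and O3-C5 with a bond order of 1.39. On the allyl side sit C9-C8 with a bond order of 1.39 and C7-C9 with a bond order of 1.53.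

Then the distances. For the carbon-oxygen bond, the optimised structures have C8-O3 at 1.44 Å at the path's start and C8-O3 at 1.92 Å in the transition state. The guess of 2.00 Å for C8-O3 is 0.08 Å longer than the calculated value. The new carbon-carbon bond appears as C7-C1 at 1.55 Å at the product end of the path and C7-C1 at 2.25 Å in the transition structure. The forecast of 2.35 Å for C7-C1 is 0.10 Å longer than the calculated value. The potential was trained to match ωB97M-V with def2-TZVPD. A shift fitted to DFT on like steps lowered the energy of the saddle point by three tenths of a kcal/mol.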